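The question is how high the barrier of the step `Clc1ccc([N:5]=[N+:2]=[N-:6])cc1.C[CH:9]=[CH2:1]>>C[C@H:9]1[N:5](c2ccc(Cl)cc2)[N:2]=[N:6][CH2:1]1` lies and how that number moves with the level of theory. The azide nitrogen N5 carries the para-chlorophenyl ring, N2 is the central nitrogen and N6 is the open end of the chain. The chlorine stands para to N5 on that ring. On the alkene, C9 carries the methyl group and C1 is the methylene end. N5-C9 forms and N6-C1 forms, so a five-membered ring closes. C9-C1 drops to a single bond, and N5-N2 drops to a single bond as well. In the product, N5 keeps its aryl ring and C9 keeps its methyl group, while N2 and N6 are the two ring nitrogens joined by the double bond. The ring holds three nitrogens in a row and two carbons.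

As drawn, from left to right, this step is a 1,3-dipolar cycloaddition of an azide to an alkene.

From these structures the forecaster reasoned that propene would offer the azide no strong pairing of donor and acceptor. The forecaster judged that the energy needed to bend the azide and distort the alkene would dominate the climb. The forecaster argued that the para-chlorophenyl group would stabilise the azide slightly and would raise the barrier a little. The forecaster thought that the chlorine would be too remote to change much. For the reaction energy, the forecaster expected the new sigma bonds to release energy as they replaced two pi components. Against that, the forecaster reasoned that the azide would give up stabilisation and, probably mistakenly, that the aryl group would lose conjugation; in the product that group can still conjugate with the lone pair on N5.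

Which energy answers the question? Unless something else is named, an energy here is an electronic energy at ωB97M-V/def2-TZVP on geometries from B3LYP-D3(BJ)/def2-SVP in the gas phase and a barrier is counted from the separated molecules. The calculation gives an 18.9 kcal/mol barrier at ωB97M-V/def2-TZVP//B3LYP-D3(BJ)/def2-SVP in the gas phase, in electronic energy, above the separated molecules. The blind forecast of 19.0 kcal/mol for the barrier in electronic energy above the separated molecules at ωB97M-V/def2-TZVP//B3LYP-D3(BJ)/def2-SVP in the gas phase was 0.1 kcal/mol too high, which counts as a hit.

How far does the number depend on the level? The barrier in electronic energy above the separated molecules in the gas phase, always with the saddle point and the minima on both sides as optimised at B3LYP-D3(BJ)/def2-SVP, comes to 12.6 kcal/mol at B3LYP-D3(BJ)/def2-SVP, 17.3 kcal/mol at B3LYP/6-31G(d), 15.8 kcal/mol at M06-2X/6-31G(d), 20.3 kcal/mol at ωB97X-D/def2-TZVP and 18.9 kcal/mol at ωB97M-V/def2-TZVP. Taking the geometry's own level as the reference, from B3LYP-D3(BJ)/def2-SVP to B3LYP/6-31G(d)//B3LYP-D3(BJ)/def2-SVP the barrier, counted from the separated molecules, rises by 4.7 kcal/mol; both barriers are in electronic energy in the gas phase. Next, from B3LYP-D3(BJ)/def2-SVP to M06-2X/6-31G(d)//B3LYP-D3(BJ)/def2-SVP the barrier, counted from the separated molecules, rises by 3.2 kcal/mol; both barriers are in electronic energy in the gas phase. Finally, from B3LYP-D3(BJ)/def2-SVP to ωB97X-D/def2-TZVP//B3LYP-D3(BJ)/def2-SVP the barrier, counted from the separated molecules, rises by 7.7 kcal/mol; both barriers are in electronic energy in the gas phase.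

Where does the step lead? The path runs on to `C[C@@H]1CN=NN1c1ccc(Cl)cc1`. The geometry's own level gives a reaction energy of -22.9 kcal/mol at B3LYP-D3(BJ)/def2-SVP in the gas phase, in electronic energy, between the minima at the two ends of the path. The path also has a reaction energy of -26.8 kcal/mol at ωB97M-V/def2-TZVP//B3LYP-D3(BJ)/def2-SVP in the gas phase, in electronic energy, between the minima at the two ends of the path. The step has a reaction energy of -31.3 kcal/mol at ωB97M-V/def2-TZVP//B3LYP-D3(BJ)/def2-SVP in the gas phase, in electronic energy, between the separate, relaxed molecules of the two sides. The blind forecast of -28.0 kcal/mol for the reaction energy in electronic energy between the separate, relaxed molecules of the two sides at ωB97M-V/def2-TZVP//B3LYP-D3(BJ)/def2-SVP in the gas phase was 3.3 kcal/mol too high.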